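How high is the barrier when a tertiary amide turns about the bond between its carbonyl carbon and its nitrogen? The structures and energies were taken from OrbMol v2, a neural network potential. The first drawing is `c1(O)[c:5]([C:6](=[O:4])[N:1]([CH2:3]CC)[CH2:2]c2ccc(C(NO)=O)cc2)cc(c(O)c1)C(C)C`, molecule A, in which the carbonyl carbon C6 holds a benzene ring through C5; that ring carries a hydroxyl group at each of the ortho and para positions relative to C5, and an isopropyl group at a meta position. Its nitrogen N1 bears a propyl arm through C3 and, through C2, a benzyl arm with a hydroxamic acid group at the para position. The second drawing is `c1c(c(F)c(F)cc1)[CH2:7][N:8]([C:11](=[O:9])C(F)(F)F)[CH2:10]c1ccc(F)cc1`, molecule B, in which the carbonyl carbon C11 holds a trifluoromethyl group, while the nitrogen N8 bears a benzyl arm through C7, with fluorine at an ortho and the adjacent meta position, and another through C10, with fluorine at the para position.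

At the moving part the drawings share one pattern: a carbonyl carbon bonded to a nitrogen whose remaining bonds both lead to methylene carbons. In each the step is a turn around the bond from carbon to nitrogen in a tertiary amide. Every bond survives the step, and start and end are drawn alike. The moving parts differ on the carbon side, where C6 holds an aromatic ring and C11 a trifluoromethyl group, and on the nitrogen, where molecule A has a propyl arm in place of a second benzyl arm.

The labels on the arms and the oxygen let each motion be followed atom by atom. C2 and C3 of molecule A trade places: C2 is on the side of O4 at the outset, C3 at the finish. A turn about C6-C5 of molecule A comes with the motion. At the outset C6-N1 of molecule A is 1.36 Å, at the top 1.42 Å, at the finish 1.36 Å. Molecule B has a trifluoromethyl group at the carbonyl carbon and its own labelled arms. The side of O9 of molecule B is held by C7 at the outset and by C10 at the finish. C11-N8 of molecule B reads 1.41 Å at the top, against 1.35 Å at the outset and 1.35 Å at the finish. One way over the top was found for each molecule, and more may exist. With the geometry of each top in hand, the energies can be set out. Barriers start from the first minimum, in gas-phase electronic energy. The calculation returns a barrier of 14.0 kcal/mol for molecule A and a 21.4 kcal/mol barrier for molecule B. A single starting conformer stands behind each barrier. The end minus the start of molecule A is 0.9 kcal/mol, too little to call one the lower. The end minus the start of molecule B is 0.8 kcal/mol, too little to call one the lower. The potential mimics ωB97M-V/def2-TZVPD. Set side by side, the results answer the opening question for this pair. Molecule A passes over a barrier 7.4 kcal/mol lower than that of molecule B. The comparison sets an aromatic ring at C6 against a trifluoromethyl group at C11, with the arms on each nitrogen differing as well. These are different molecules, so a gap in barrier need not come from the axis alone.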